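The answer begins at the far end of each drawing. Compound P, `CC(C)c1cccc(C(C)C)c1NC(=O)[NH:2][c:6]1nc2cccc[c:1]2[n:4]1-[c:8]1[n:5]ccc[c:7]1Cl`, opens with a benzene ring carrying an isopropyl group on each side of its nitrogen. That nitrogen belongs to a urea, whose carbonyl carbon leads to N2, which holds H2 and is bonded to C6 of a benzimidazole. Within that ring system C6 is bonded to N4, and N4-C8 joins the benzimidazole to a pyridine ring. Compound Q, `O=C(c1cccc(-c2ncccc2C(F)(F)F)c1)[NH:17][c:10]1ccc[c:9]([C:16](F)(F)F)[c:14]1-[c:15]1[c:11](Cl)ccc[n:12]1`, opens with a pyridine ring bearing a trifluoromethyl group, attached to a benzene ring that carries a carbonyl carbon. That carbon belongs to an amide, whose nitrogen N17 holds H17 and is bonded to C10 of a second benzene ring. From C10 the path reaches C14, and C14-C15 joins that ring to a further pyridine ring. Each shows a rotation around the bond between two aromatic rings, through the plane. At the moving part the drawings share a plan: a pyridine ring stands on the far side of each axis, and the near ring holds a nitrogen with its hydrogen on the atom beside the axis atom. Structures and energies stem from a neural network potential named OrbMol v2. The drawings part at the axis itself, which runs from a benzimidazole nitrogen to a pyridine carbon in compound P and from a benzene carbon to a pyridine carbon in compound Q. The molecules differ in more than the groups next to the axis. Each molecule is now taken in turn, from the atoms beside its axis through to the energies. The potential aims to copy ωB97M-V with def2-TZVPD. In compound P, C1 and C6 are both bonded to N4, while N5 and C7 are both bonded to C8. Around N4-C8 of compound P, C1 belongs to a fused ring, C6 bears a nitrogen substituent, N5 is bare and C7 bears a chlorine. At the transition state C6 of compound P faces N5 and C1 faces C7. A turn about N2-C6 of compound P comes with the motion. The twist about N4-C8 of compound P reads 14° in the transition structure, against about 50° at the start and about 60° at the end. The pair to follow on one edge is H2, on the urea, and N5, in the pyridine ring. At the saddle point the distance H2···N5 of compound P comes to 1.9 Å; it is 2.2 Å at the start and 3.0 Å at the end. Numbers mean gas-phase electronic energy, counted from the starting minimum. The calculation finds a climb of 17.7 kcal/mol to the saddle point for compound P. A single starting conformer stands behind each barrier. The end of compound P lies 1.1 kcal/mol above the start. Compound Q is read in the same order, with C9 and C10 both bonded to C14, and C11 and N12 both bonded to C15. Of the four atoms beside the axis of compound Q, C10 bears a nitrogen substituent, C9 bears a trifluoromethyl group, C11 bears a chlorine and N12 is bare. Going through the plane brings C10 of compound Q past N12 and C9 past C11. A turn about N17-C10 of compound Q comes with the motion. A turn about C9-C16 of compound Q comes with the motion. The twist about C14-C15 of compound Q goes from about 85° at the start to 16° at the saddle and to about 75° at the end. On the edge where C10 of compound Q faces N12, the closest contact at the saddle point is H17···N12 at 1.78 Å. The same treatment assigns a 37.6 kcal/mol barrier for compound Q. One transition state was found for each molecule, and others may exist. The step of compound Q ends 1.7 kcal/mol above its start. Compound Q has the higher barrier, 19.9 kcal/mol above that of compound P.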